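As drawn, `C/[CH:3]=[CH:4]/[CH2:9][O:1]/[CH:8]=[CH:6]\C#N` joins two unsaturated fragments through the ether oxygen O1. On one side stands the chain C9, C4, C3, with a methyl group on C3. On the other side stands the vinyl pair C8 and C6, with a cyano group on C6. To reach `C[C@H:3]([CH:4]=[CH2:9])[C@@H:6](C#N)[CH:8]=[O:1]`, C6-C3 forms and O1-C9 breaks. C8-O1 rises to a double bond and C9-C4 rises to a double bond, while C6-C8 drops to a single bond and C4-C3 drops to a single bond. The reacting atoms form a ring of six atoms at the transition state, in a chair shape.

The forecaster reasoned that the cyano group conjugates with the enol ether double bond of the reactant and stabilises it. It reasoned that this stabilisation would be lost in the product, so the step should release less energy than the unsubstituted parent. The forecaster thought that the ether bond would break ahead of the carbon-carbon bond, which should leave negative character on C6. The cyano group was expected to stabilise that character, so the barrier should lie below that of the parent. The methyl group on C3 was expected to matter little for the barrier. The forecaster judged that the gain of a carbonyl group would remain the driving force.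

A convention comes before any energy: unless something else is named, an energy here is an electronic energy at ωB97M-V/def2-TZVP on geometries from B3LYP-D3(BJ)/def2-SVP in the gas phase, and a barrier is counted from the reactant at its lowest located minimum. For the saddle point the calculation gives a 31.3 kcal/mol barrier in electronic energy above the reactant at its lowest located minimum at ωB97M-V/def2-TZVP//B3LYP-D3(BJ)/def2-SVP in the gas phase. On the height of the climb, the blind forecast of 27.0 kcal/mol for the barrier in electronic energy above the reactant at its lowest located minimum at ωB97M-V/def2-TZVP//B3LYP-D3(BJ)/def2-SVP in the gas phase was 4.3 kcal/mol too low. Between the two sides lies a -11.2 kcal/mol reaction energy in electronic energy between the separate, relaxed molecules of the two sides at ωB97M-V/def2-TZVP//B3LYP-D3(BJ)/def2-SVP in the gas phase. The blind forecast of -15.0 kcal/mol for the reaction energy in electronic energy between the separate, relaxed molecules of the two sides at ωB97M-V/def2-TZVP//B3LYP-D3(BJ)/def2-SVP in the gas phase was 3.8 kcal/mol too low.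

The same saddle point carries other values at other levels: keeping the structures of the saddle point and of the minima on both sides as B3LYP-D3(BJ)/def2-SVP gave them, the barrier in electronic energy above the reactant at its lowest located minimum in the gas phase is 25.7 kcal/mol at B3LYP-D3(BJ)/def2-SVP, 32.7 kcal/mol at M06-2X/6-31G(d), 30.5 kcal/mol at ωB97X-D/6-311+G(d,p), 31.9 kcal/mol at ωB97X-D/def2-TZVP and 31.3 kcal/mol at ωB97M-V/def2-TZVP. Set against the geometry's own level, in electronic energy in the gas phase, the change from B3LYP-D3(BJ)/def2-SVP to M06-2X/6-31G(d)//B3LYP-D3(BJ)/def2-SVP raises the barrier, counted from the reactant at its lowest located minimum, by 7.0 kcal/mol. With another functional, in electronic energy in the gas phase, the change from B3LYP-D3(BJ)/def2-SVP to ωB97X-D/6-311+G(d,p)//B3LYP-D3(BJ)/def2-SVP raises the barrier, counted from the reactant at its lowest located minimum, by 4.7 kcal/mol. Finally, in electronic energy in the gas phase, the change from B3LYP-D3(BJ)/def2-SVP to ωB97X-D/def2-TZVP//B3LYP-D3(BJ)/def2-SVP raises the barrier, counted from the reactant at its lowest located minimum, by 6.2 kcal/mol.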